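`COC(=O)[N:5]=[N+:6]=[N-:8].CC(C)C[CH:4]=[CH2:2]`

Take the ring of five reacting atoms at the saddle point, N5, N6, N8, C4 and C2, and find them in the reaction as drawn: `COC(=O)[N:5]=[N+:6]=[N-:8].CC(C)C[CH:4]=[CH2:2]>>COC(=O)[N:5]1[N:6]=[N:8][C@H:4](CC(C)C)[CH2:2]1`. The step drawn here, read from left to right, is a 1,3-dipolar cycloaddition of an azide to an alkene. Look at the left side with me. N5 is the azide nitrogen that carries the methoxycarbonyl group, N8 is the terminal nitrogen, and N6 stands between them. On the alkene, C4 carries the isobutyl group and C2 is the methylene end. What has to happen? Two bonds form: N5-C2 joins the substituted nitrogen to the methylene end, and N8-C4 joins the terminal nitrogen to the substituted carbon. N5-N6 drops to a single bond, and C2-C4 drops to a single bond. The drawing gives you the bonds. How high is the barrier, then, and how far does that number differ from one level to another?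

Here the level is B3LYP-D3(BJ)/def2-SVP in the gas phase, energies are told in electronic energy and a barrier is measured from the separated molecules, save where something else is named. That level also optimised the saddle point and the minima on both sides; each other level you meet below is a single point on those structures. The calculation gives the step a barrier that comes to 13.5 kcal/mol in electronic energy above the separated molecules at B3LYP-D3(BJ)/def2-SVP in the gas phase, and a reaction energy of -30.3 kcal/mol in electronic energy between the separate, relaxed molecules of the two sides at B3LYP-D3(BJ)/def2-SVP in the gas phase.

Now keep the structures, keep the basis set and change the functional. Here the step carries a barrier that comes to 13.7 kcal/mol in electronic energy above the separated molecules at PBE0-D3(BJ)/def2-SVP//B3LYP-D3(BJ)/def2-SVP in the gas phase, and a reaction energy of -38.0 kcal/mol in electronic energy between the separate, relaxed molecules of the two sides at PBE0-D3(BJ)/def2-SVP//B3LYP-D3(BJ)/def2-SVP in the gas phase. How far is that from where you started? With B3LYP-D3(BJ)/def2-SVP as the reference, PBE0-D3(BJ)/def2-SVP//B3LYP-D3(BJ)/def2-SVP moves the barrier, counted from the separated molecules, by no more than 0.2 kcal/mol, in electronic energy in the gas phase: the two values count as about the same.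

Where does the next basis set put you, with that same functional? The step then has a barrier that comes to 17.0 kcal/mol in electronic energy above the separated molecules at PBE0-D3(BJ)/def2-TZVP//B3LYP-D3(BJ)/def2-SVP in the gas phase, along with a reaction energy of -33.1 kcal/mol in electronic energy between the separate, relaxed molecules of the two sides at PBE0-D3(BJ)/def2-TZVP//B3LYP-D3(BJ)/def2-SVP in the gas phase. And the shift? With B3LYP-D3(BJ)/def2-SVP as the reference, PBE0-D3(BJ)/def2-TZVP//B3LYP-D3(BJ)/def2-SVP gives a barrier, counted from the separated molecules, that is 3.5 kcal/mol higher, in electronic energy in the gas phase.

Take another functional, back on the basis set you began with. What comes out? In the calculation the step shows a barrier that comes to 18.1 kcal/mol in electronic energy above the separated molecules at ωB97X-D/def2-SVP//B3LYP-D3(BJ)/def2-SVP in the gas phase, with a reaction energy of -36.9 kcal/mol in electronic energy between the separate, relaxed molecules of the two sides at ωB97X-D/def2-SVP//B3LYP-D3(BJ)/def2-SVP in the gas phase. Again, how far from the starting value? With B3LYP-D3(BJ)/def2-SVP as the reference, ωB97X-D/def2-SVP//B3LYP-D3(BJ)/def2-SVP gives a barrier, counted from the separated molecules, that is 4.6 kcal/mol higher, in electronic energy in the gas phase.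

Stay with that functional and go to its other basis set. Computed this way, the step has a barrier that comes to 19.4 kcal/mol in electronic energy above the separated molecules at ωB97X-D/6-311+G(d,p)//B3LYP-D3(BJ)/def2-SVP in the gas phase, and a reaction energy of -33.6 kcal/mol in electronic energy between the separate, relaxed molecules of the two sides at ωB97X-D/6-311+G(d,p)//B3LYP-D3(BJ)/def2-SVP in the gas phase. What is the shift this time? With B3LYP-D3(BJ)/def2-SVP as the reference, ωB97X-D/6-311+G(d,p)//B3LYP-D3(BJ)/def2-SVP gives a barrier, counted from the separated molecules, that is 5.9 kcal/mol higher, in electronic energy in the gas phase.

One functional remains, and it comes with that same basis set. The step has a barrier that comes to 19.9 kcal/mol in electronic energy above the separated molecules at M06-2X/6-311+G(d,p)//B3LYP-D3(BJ)/def2-SVP in the gas phase, and a reaction energy of -33.2 kcal/mol in electronic energy between the separate, relaxed molecules of the two sides at M06-2X/6-311+G(d,p)//B3LYP-D3(BJ)/def2-SVP in the gas phase. The last question is the one you have heard already: how far from the starting value? With B3LYP-D3(BJ)/def2-SVP as the reference, M06-2X/6-311+G(d,p)//B3LYP-D3(BJ)/def2-SVP gives a barrier, counted from the separated molecules, that is 6.4 kcal/mol higher, in electronic energy in the gas phase.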